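`[CH2:5]=[NH+:1][CH2-:2].C[Si](C)(C)[C:9]#[CH:3]`

Student: How do these two molecules come to make one ring, and where on the way does the barrier stand?

Tutor: Two bonds have to be made, C5-C3 and C2-C9, and you can read them off the reaction as drawn: `[CH2:5]=[NH+:1][CH2-:2].C[Si](C)(C)[C:9]#[CH:3]>>C[Si](C)(C)[C:9]1=[CH:3][CH2:5][NH:1][CH2:2]1`. The step drawn here, read from left to right, is a 1,3-dipolar cycloaddition of an azomethine ylide to an alkyne. Let us go through the drawing slowly. On the left, `[CH2:5]=[NH+:1][CH2-:2]` is a chain of three heavy atoms: C5, N1 and C2. C5 is a methylene end joined to N1 by a double bond, N1 carries a hydrogen and a positive formal charge, and C2 is a methylene end with a negative formal charge. The second molecule, `[CH:3]#[C:9][Si](C)(C)C`, has a triple bond between C3 and C9. C3 carries a hydrogen, and C9 carries the trimethylsilyl group. So C5 is joined to the carbon with the hydrogen, and C2 to the carbon with the silicon group. No bond has to be broken outright in the drawing. What does change is the bonding that stays: C5-N1 drops to a single bond, and C3-C9, triple on the left, is drawn double on the right. The formal charges are gone on the right-hand side, in `C[Si](C)(C)[C:9]1=[CH:3][CH2:5][NH:1][CH2:2]1`, a ring of five atoms: N1, C2, C9, C3 and C5, with the trimethylsilyl group still on C9.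

That is the drawing; the rest comes from the calculation. Here the level is B3LYP-D3(BJ)/def2-SVP in the gas phase, energies are told in electronic energy and a barrier is measured from the complex of the two partners, save where something else is named. Bond orders are Wiberg bond orders in the IAO basis.

Where on the path does the transition state lie? The transition state comes at 22% of the stretch of the path in which the bonds change. How high does it stand? The climb comes out as a barrier that comes to 1.9 kcal/mol in electronic energy above the complex of the two partners at B3LYP-D3(BJ)/def2-SVP in the gas phase. Right beside it stands a barrier that comes to 2.7 kcal/mol in electronic energy above the complex of the two partners at ωB97M-V/def2-TZVP//B3LYP-D3(BJ)/def2-SVP in the gas phase. How far have the two forming bonds come at the transition state? At the transition state the two forming bonds stand, on average, at 17% of their change in bond order; under 40% counts as early and over 60% as late, so it is early; the per cent of the stretch measures something else, the place on the way. The path has a single stage.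

Look now at C5-C3 and C2-C9 at the transition state: once 22% of the stretch of the path in which the bonds change lies behind, the electronic energy at B3LYP-D3(BJ)/def2-SVP in the gas phase has come to 1.9 kcal/mol above the complex of the two partners; C5-C3 measures 2.44 Å (bond order 0.22), C2-C9 measures 2.65 Å (0.18). Read C5-C3 and C2-C9 again: once 100% of that stretch lies behind, the energy has come to -59.4 kcal/mol; C5-C3 measures 1.55 Å (bond order 0.99), C2-C9 measures 1.67 Å (0.93). From the point at 100% of that stretch the energy has 12.0 kcal/mol yet to fall to the minimum at the product end of the path. The calculation gives a reaction energy of -71.4 kcal/mol in electronic energy between the minima at the two ends of the path at B3LYP-D3(BJ)/def2-SVP in the gas phase.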